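Look first at what sits on the reacting atoms in the step as drawn: `CCC(=O)[C:4](=[O:8])[CH:10]=[C:1]=[O:7].[CH2:2]=[O:9]>>CCC(=O)[C:4]1=[CH:10][C:1](=[O:7])[O:9][CH2:2][O:8]1`. The step drawn here, read from left to right, is a [4+2] cycloaddition of an alpha-oxoketene with a carbonyl compound to a 1,3-dioxin-4-one. What do you see on the left? The first molecule, `CCC(=O)[C:4](=[O:8])[CH:10]=[C:1]=[O:7]`, is the alpha-oxoketene. Its C1 is doubly bonded to both O7 and C10, and C10 carries one hydrogen. C4 is a ketone carbon, doubly bonded to O8, and it bears a propanoyl group, whose own carbonyl carbon is bonded directly to C4. The second molecule, `[CH2:2]=[O:9]`, is formaldehyde: C2 is a methylene carbon, doubly bonded to O9. And on the right? You have one molecule, `CCC(=O)[C:4]1=[CH:10][C:1](=[O:7])[O:9][CH2:2][O:8]1`, which holds a ring of six atoms. Walk round it with me: C4, C10, C1, O9, C2, O8, and back to C4. Which bonds are new? Two bonds form, O8-C2 and C1-O9. Which are gone? As drawn, no pair of bonded atoms comes apart. C2-O9 drops to a single bond, O8-C4 drops to a single bond, and C10-C1 drops to a single bond, while C4-C10 rises to a double bond.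

The comparison is of electronic energies in the gas phase; reaction energies are differences between the separate, relaxed molecules of the two sides; the geometries come from B3LYP-D3(BJ)/def2-SVP and stay the same at both levels. This step's reaction energy reads -31.2 kcal/mol at B3LYP-D3(BJ)/def2-SVP and -24.9 kcal/mol at B3LYP-D3(BJ)/def2-TZVP: a shift of +6.3 kcal/mol. Over 473 counted steps of this class, the median shift is +7.6 kcal/mol, with eight of ten between +6.4 kcal/mol and +9.2 kcal/mol; this step, one of those counted, lies under that span. On a further step of the class, the class's rule gives that step's reaction energy at B3LYP-D3(BJ)/def2-TZVP as the one at B3LYP-D3(BJ)/def2-SVP plus 7.6 kcal/mol; 1.6 kcal/mol is the margin, as far as that span reaches from the median; the margin is on the shift between the two levels alone, not on how accurate either level is. This step by the rule: -31.2 kcal/mol plus 7.6 kcal/mol comes to -23.6 kcal/mol; the value computed at B3LYP-D3(BJ)/def2-TZVP is -24.9 kcal/mol; the difference, 1.3 kcal/mol, is inside the margin; a step beyond the span's end nearer the median can still lie inside the margin, which is the span's longer side.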